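The question asks which bonds change in the step `N#Cc1ccc([C:5]#[C:1][CH2:2][O:4][CH:8]=[CH2:7])cc1>>N#Cc1ccc([C:5]([CH2:7][CH:8]=[O:4])=[C:1]=[CH2:2])cc1` and how high its barrier is.

The ring of atoms in which the bonds change is the ring of the reacting atoms at the saddle point: C5, C1, C2, O4, C8 and C7, six atoms, closed where C7-C5 forms. In the reactant these atoms are an open chain. C5 carries the aryl ring, which bears the cyano group para to it, and C5 is triply bonded to C1. C1 is joined to the methylene carbon C2, C2 to the ether oxygen O4, and O4 to the vinyl group, in which C8 bears one hydrogen and C7 is the terminal methylene end. The two ends of this chain are C5 and C7, and the product has a bond between them.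

Reactant and product are isomers: no atom enters or leaves. C7-C5 forms and O4-C2 breaks, so one carbon-carbon bond is gained and one carbon-oxygen bond is lost. The other four bonds of the ring change their order. C8-O4 rises to a double bond, so O4 ends as the carbonyl oxygen of an aldehyde. C7-C8 drops to a single bond, and C7 is now a methylene group linking C5 to the aldehyde carbon C8. C2-C1 rises to a double bond and C1-C5 drops to a double bond, so the triple bond of the reactant gives way to an allene, with C1 at its centre and C2 as its methylene end. The two-carbon unit of C7 and C8 thus ends up on C5, attached through C7, and O4 stays on C8. No bond to hydrogen changes. The cyano group and the aryl ring carry no labels, and none of their bonds change.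

The height of the barrier for this reorganisation can only come from the calculation. Energies are electronic, at B3LYP-D3(BJ)/def2-SVP; the barrier is counted from the minimum at the reactant end of the path; each number in a solvent rests on single points at the gas-phase geometries and is set against the gas phase; 0.5 kcal/mol or less counts as about the same. The calculation finds a barrier of 28.1 kcal/mol in the gas phase for this rearrangement. With the conductor-like model, acetonitrile raises the barrier by 0.4 kcal/mol; toluene raises it by 0.2 kcal/mol: both count as about the same as in the gas phase. With SMD, acetonitrile raises the barrier by 0.6 kcal/mol; toluene raises it by 0.2 kcal/mol: the second counts as about the same as in the gas phase. Which of the two continuum models is used, the conductor-like one or SMD, moves the barrier by no more than 0.5 kcal/mol for either solvent. By charge is meant the IAO charge. The labelled atoms are the chain carbons C5, C1, C2, C8 and C7 and the oxygen O4, and the bonds that change at them are C7-C5, O4-C2, C8-O4, C2-C1, C7-C8 and C1-C5. Signs aside, the labelled atoms bear 0.18 e more charge at the transition state than at the reactant end of the path. Of every 100 steps computed alike whose labelled atoms bear over 0.10 e more charge, signs aside, at the transition state, acetonitrile in the conductor-like model lowers the barrier in 64, leaves it about the same in 20 and raises it in 16: this step is one of the 20 with about the same barrier; in SMD acetonitrile raises this step's barrier.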